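`CC(=O)OC[CH2:3][S:4][S@:9](C(C)(C)C)=[O:1]`

The ring of five atoms at the transition state runs H3, C3, S4, S9, O1, and that ring is where these notes start. The step as drawn: `CC(=O)OC[CH2:3][S:4][S@:9](C(C)(C)C)=[O:1]>>CC(=O)OC[CH:3]=[S:4].CC(C)(C)[S:9][OH:1]`. As drawn, from left to right, this step is a syn elimination of a thiosulfinate over five centres, giving a thiocarbonyl compound and a sulfenic acid.

The reactant, `CC(=O)OC[CH2:3][S:4][S@@:9](=[O:1])C(C)(C)C`, is a thiosulfinate with a sulfur-sulfur link between S4 and S9. S4 sits on a two-carbon chain that ends at the oxygen of an acetate ester. C3 is the chain carbon bonded to S4, its other carbon neighbour is the methylene attached to the ester oxygen, and H3 is one of the two hydrogens on C3. S9 is a stereocentre as drawn, carries a tert-butyl group and is double-bonded to O1. The product side has two molecules. One is `CC(=O)OC[CH:3]=[S:4]`, the thiocarbonyl compound, built around C3 and S4, with one hydrogen on C3. The other is `CC(C)(C)[S:9][OH:1]`, the sulfenic acid, which holds S9, O1 and H3, and its S9 is drawn with no stereo mark. One bond is new: H3-O1 forms. Two are gone: H3-C3 breaks, and S4-S9 breaks. C3-S4 rises to a double bond. S9-O1 drops to a single bond.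

A reaction energy here is the product side's energy less the reactant side's, taken between the separate, relaxed molecules of the two sides; the class is one in which one molecule becomes two; geometries, harmonic frequencies and energies are all computed at B3LYP-D3(BJ)/def2-SVP in the gas phase. For this step the calculation gives a reaction energy of 23.1 kcal/mol in electronic energy and of 20.6 kcal/mol with zero-point energy: its correction is -2.5 kcal/mol. Every vibration keeps some energy even at absolute zero, its zero-point energy; two molecules made from one have fewer vibrations together than the one had. Over all 8,144 computed steps in which one molecule becomes two, whatever their class, none larger than 24 non-hydrogen atoms, around a median of -3.8 kcal/mol, four in five of the corrections lie from -5.0 kcal/mol to -2.4 kcal/mol; so a step of no known class is estimated by its electronic reaction energy less 3.8 kcal/mol, with 1.4 kcal/mol as the margin. Counting this class alone, 83 steps give a median correction of -2.5 kcal/mol, four in five between -2.8 kcal/mol and -2.0 kcal/mol; this step's own correction lies inside that range. On a further step of the class the estimate of the reaction energy with zero-point energy is its electronic reaction energy less 2.5 kcal/mol, give or take 0.5 kcal/mol (how far that range reaches from its median); both margins are on the correction between the two kinds of energy, neither on the level's own error. This step by the coarser rule: 19.3 kcal/mol, against 20.6 kcal/mol from the calculation, a gap of 1.3 kcal/mol, inside that rule's margin of 1.4 kcal/mol. The class's rule on this step: 23.1 kcal/mol less 2.5 kcal/mol gives 20.6 kcal/mol, which is the computed value to the tenth; the nearer estimate is the class's.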